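How far have the two new bonds come when this pair crosses its saddle point? I begin with the drawing: `COC(=O)[C:7]#[N+:4][N-:8]C.CC(=O)[N:9]=[C:2]=[S:6]>>COC(=O)[c:7]1[n:4][n:8](C)[c:2](=[S:6])[n:9]1C(C)=O`. I name the molecules now: partner A is `C[N-:8][N+:4]#[C:7]C(=O)OC`, which bears N4, C7 and N8, and partner B is `CC(=O)[N:9]=[C:2]=[S:6]`, which bears C2, S6 and N9. The step drawn here, read from left to right, is a 1,3-dipolar cycloaddition of a nitrile imine to an isothiocyanate. This way round at the carbon-nitrogen double bond is one of several ways in which these two partners could add: at either double bond of the isothiocyanate group, and either way round at each; calculation alone does not settle which way such partners take in an experiment.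

Now I read the atoms. In partner A the chain runs C7, N4, N8. C7 carries the ester group. N4 carries the formal positive charge. N8 carries the formal negative charge and a methyl group. In partner B, C2 stands between N9 and S6, and N9 carries the acetyl group. The drawing fixes who meets whom: C7 meets N9, and N8 meets C2. Two bonds form, C7-N9 and N8-C2, and no drawn bond breaks. The product holds a five-membered ring. S6 stays outside it, on C2.

That leaves questions. Does the pair pass through an intermediate, or over one saddle point alone? How long are the new contacts at the top? What has become of the old multiple bonds? Which partner gives electrons? How high is the climb, and where does it end?

I take the path itself. The saddle structure has a single imaginary frequency of 295i cm-1. The path has a single stage.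

Now the contacts. The optimised structure has C7-N9 at 2.31 Å and N8-C2 at 2.16 Å at the transition state. I want these in bond terms too. The charges are IAO charges and the bond orders are of Wiberg's kind, in the IAO basis, at B3LYP-D3(BJ)/def2-SVP. The two contacts show a C7-N9 bond order of 0.17 at the transition state and an N8-C2 bond order of 0.29. The two forming bonds have made 19% of their change in bond order on average. The old multiple bonds show a C7-N4 bond order of 2.11 and an N9-C2 bond order of 1.81. I can place the structure on the path now: this is an early transition state.

Next, the electrons. I compare the frontier orbitals of the pair: the gap from the HOMO of partner B to the LUMO of partner A at B3LYP-D3(BJ)/def2-SVP, 6.4 eV, is larger than the gap from the HOMO of partner A to the LUMO of partner B at B3LYP-D3(BJ)/def2-SVP, 4.6 eV. I check the flow of charge as well. Partner A has given up 0.20 e of charge at the transition state.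

Last, the energies. Unless the sentence names something else, read every energy as electronic energy at ωB97M-V/def2-TZVP on geometries from B3LYP-D3(BJ)/def2-SVP in the gas phase and every barrier as measured from the complex of the two partners. For the climb, the calculation gives a barrier of 17.9 kcal/mol at ωB97M-V/def2-TZVP//B3LYP-D3(BJ)/def2-SVP in the gas phase, in electronic energy, above the complex of the two partners. The step closes with a -73.1 kcal/mol reaction energy at ωB97M-V/def2-TZVP//B3LYP-D3(BJ)/def2-SVP in the gas phase, in electronic energy, between the minima at the two ends of the path.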